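Study notes on one step, written so I can reread them later. Start at the reactant end of the path, with `CC(C)CC(C)(C)[S@H+:7][SiH2-:9]`. S7 is the centre to read: as drawn it carries three substituents, namely H7, Si9 and a tertiary carbon, and it bears the formal plus charge. That tertiary carbon has two methyl groups and an isobutyl group on it, and none of those atoms carries a label, so they stay out of the bookkeeping here. Si9 bears the formal minus charge and has two hydrogens of its own besides its bond to S7.

The product end as drawn is `CC(C)CC(C)(C)[S:7][SiH3:9]`. There S7 carries two substituents, the same tertiary carbon and Si9, and both formal charges are gone. Si9 now has three hydrogens, the former H7 among them. Comparing the two drawings atom by atom, two bonds are redrawn: Si9-H7 forms and S7-H7 breaks. S7 and Si9 are joined on both sides of the arrow, and the carbon skeleton stays as it is.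

As drawn, from left to right, this step is a shift of a hydrogen from sulfur to silicon in the Lewis adduct of a silylene with a single thiol molecule, the second half of the insertion into the S-H bond, computed in the gas phase.

Conventions for everything numeric below, so I need not look them up again: energies are given in electronic energy at B3LYP-D3(BJ)/def2-SVP in the gas phase and a barrier is counted from the minimum at the reactant end of the path, unless something else is named. One more note to self: the bond orders are of Wiberg's kind, in the IAO basis.

Now along the path, following H7 with one eye on S7 and one on Si9. Keeping those three atoms in view, the point at 10% of the stretch of the path in which the bonds change has an electronic energy at B3LYP-D3(BJ)/def2-SVP in the gas phase of 12.6 kcal/mol above the minimum at the reactant end of the path, with 2.14 Å for Si9-H7 (bond order 0.10), 1.37 Å for S7-H7 (0.87). The path runs in one stage.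

How high is the barrier? The calculation finds a 17.9 kcal/mol barrier at B3LYP-D3(BJ)/def2-SVP in the gas phase, in electronic energy, above the minimum at the reactant end of the path, and beside it stands a 21.7 kcal/mol barrier at ωB97M-V/def2-TZVP//B3LYP-D3(BJ)/def2-SVP in the gas phase, in electronic energy, above the minimum at the reactant end of the path.

Where does the transition state lie? Early or late is judged here by the bond orders: on average the two forming and breaking bonds have come 59% of their way at the transition state (early under 40%, late over 60%), which makes it central; the place on the way, in per cent of the stretch, is a second measure. As for that second measure, 61% of the stretch of the path in which the bonds change lies before the transition state.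

The bonds to read again are Si9-H7 and S7-H7, and here the point at 61% of the stretch of the path in which the bonds change has an electronic energy at B3LYP-D3(BJ)/def2-SVP in the gas phase of 17.9 kcal/mol above the minimum at the reactant end of the path, with 1.64 Å for Si9-H7 (bond order 0.55), 1.64 Å for S7-H7 (0.42). From the point at 61% of that stretch the energy has 59.5 kcal/mol yet to fall to the minimum at the product end of the path. The step as drawn carries a reaction energy of -41.6 kcal/mol at B3LYP-D3(BJ)/def2-SVP in the gas phase, in electronic energy, between the minima at the two ends of the path.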